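Given `C[C:2](=O)[N:1](C)[CH:4]=[O:9]>>C[C:2](=O)[O:9]/[CH:4]=[N:1]/C`, with O9-C2 to be made and N1-C2 to be broken, what barrier does this step have, and what allowance does its class give for a next step?

A carbon-oxygen bond forms, a carbon-nitrogen bond breaks, a carbon-nitrogen single bond becomes a double bond and a carbon-oxygen double bond becomes a single bond: this step and the other members of its class, steps that start from one molecule, taken from two public data sets and computed anew, share this pattern of bonds. The class takes in which changing bonds share an atom and leaves out all else in a structure; in size the members go up to 10 non-hydrogen atoms.

The reactant is an open-chain imide. Its nitrogen, N1, is bonded to three carbons: a methyl carbon, the acetyl carbon C2 and the formyl carbon C4. C2 carries a methyl group and a carbonyl oxygen that bears no label, and a single bond joins it to N1. C4 carries one hydrogen and is doubly bonded to O9, the formyl oxygen. O9 and C2 both lie one atom away from the chain through N1 and C4, and the drawn reactant has no bond between them. O9-C2 forms and N1-C2 breaks, while N1-C4 rises to a double bond and C4-O9 drops to a single bond. At the saddle point N1, C2, O9 and C4 form a ring of four atoms. New in the product is an acetate group on O9, which now links C2 to C4. C4 bears its hydrogen and the double bond to N1, and N1 bears the methyl group as its one other substituent.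

Both barriers are electronic energies in the gas phase, counted from the minimum at the reactant end of the path, on geometries from B3LYP-D3(BJ)/def2-SVP. -0.7 kcal/mol: by so much this step's barrier moves from B3LYP-D3(BJ)/def2-SVP, 41.2 kcal/mol, to ωB97M-V/def2-TZVP, 40.5 kcal/mol. The class's own record, 122 steps computed alike: a median move of -1.3 kcal/mol, eight of ten from -2.6 kcal/mol to +2.0 kcal/mol: this step lies inside that span. A median move of -1.3 kcal/mol is less than the scatter around it: the allowance counts for more than the median; for a next step computed alike expect the barrier at ωB97M-V/def2-TZVP within 3.3 kcal/mol of its barrier at B3LYP-D3(BJ)/def2-SVP plus the class's median: it held in eight of ten or more of these steps. On this step itself the barrier at B3LYP-D3(BJ)/def2-SVP lies 0.7 kcal/mol from the one at ωB97M-V/def2-TZVP; the median added brings it to 39.9 kcal/mol, 0.6 kcal/mol away: within the allowance. This step is itself among the 122 steps counted.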